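A: How high is the barrier of this one step, and what does the structure at its top look like?

B: Draw the step.

A: Here it is: `Brc1ccc(cc1)-c1c(-c2ccc(Br)cc2)c(C#N)[c:1]([O-:9])nn1.C[CH2:6][Br:4]>>c1(C#N)c(c(-c2ccc(cc2)Br)nn[c:1]1[O:9][CH2:6]C)-c1ccc(Br)cc1.[Br-:4]`. The drawing shows an SN2 attack on an alkyl halide by an aryloxide.

B: Which bonds have to form and break?

A: O9-C6 forms and C6-Br4 breaks. In the product O9 bears the ethyl group, and bromine leaves as bromide.

B: What sits on or next to the reacting atoms?

A: O9 carries the formal negative charge and is bonded to C1, a ring carbon. The ring has six atoms, two of them adjacent nitrogens. One ring neighbour of C1 is a nitrogen, and the other bears the cyano group. The next two ring carbons each bear a bromophenyl group. C6 is a methylene carbon bonded to a methyl group and to Br4.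

B: Then the questions are these. How long are the two changing bonds at the transition state? How nearly in line do O9, C6 and Br4 stand? Which partner gives up charge?

A: The calculation places O9-C6 at 1.95 Å and C6-Br4 at 2.56 Å in the transition structure. Set beside them are a C6-Br4 distance of 1.98 Å at the start of the path and an O9-C6 distance of 1.48 Å at the end of the path.

B: And the line?

A: Those atoms span an angle O9-C6-Br4 of 163° in the transition state.

B: What are the bond orders?

A: For these, Wiberg bond orders and charges come from GFN2-xTB. The two changing bonds show O9-C6 with a bond order of 0.36 at the transition state and C6-Br4 with a bond order of 0.45.

B: O9 also has its bond to C1. What about that one?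

A: The optimised structure shows C1-O9 with a bond order of 1.42.

B: Which partner gives electrons?

A: The substrate has given up charge at the saddle point, and the bromoethane has taken up charge at the saddle point.

B: Now the height.

A: For energies, numbers mean gas-phase electronic energy, measured from the complex of the two partners, unless said otherwise. A neural network potential named OrbMol v2 yielded both energies and geometries. The step carries a barrier of 19.8 kcal/mol. The barrier rests on one starting conformer. The potential imitates ωB97M-V/def2-TZVPD.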